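How far along its path does the saddle point of this step lie, how does that go with the reaction energy, and does the step go with its class?

The groups on the reacting atoms can be read straight off the drawing: `F[C:8][F:5].CCC(=O)[C:7]#[C:2]c1ccccc1>>CCC(=O)[C:7]1=[C:2](c2ccccc2)[C@@:8]1(F)[F:5]`. C8 carries two fluorine atoms, one of them labelled F5, and no further group. It has two bonds in this species, `F[C:8][F:5]`, which is difluorocarbene. The partner `CCC(=O)[C:7]#[C:2]c1ccccc1` is a ketone with an ethyl group on one side of its carbonyl carbon and an alkyne on the other. The alkyne carbons are C7 and C2. C7 is bonded directly to the carbonyl carbon, and the carbonyl group stands next to the triple bond at that end. C2 is bonded directly to a phenyl ring at the other end. Neither alkyne carbon bears a hydrogen. The two ends of the triple bond carry different groups, and the two new bonds to C8 are two different bonds.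

The step drawn here, read from left to right, is an addition of a singlet carbene to an alkyne (a cyclopropene forms).

Two bonds form, C8-C7 and C8-C2, and both end at the same carbon. No bond is drawn as breaking, and no atom leaves: the step joins two molecules into one, and the product contains every atom of both reactants. C7-C2 drops to a double bond. The product `CCC(=O)[C:7]1=[C:2](c2ccccc2)[C:8]1(F)[F:5]` holds a three-membered ring. Its members are C7, C2 and C8. C8 now has four bonds, two to fluorine and two inside the ring. Seen from C7, the neighbours in the product are C2, C8 and the carbonyl carbon. Seen from C2, they are C7, C8 and a carbon of the phenyl ring. The ketone stays on C7 and the phenyl ring stays on C2. The ethyl group and the carbonyl oxygen stand outside the bonds that form, and they are drawn alike on both sides.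

Counted from the complex of the two partners, the energies are electronic, at B3LYP-D3(BJ)/def2-SVP in the gas phase; how far a bond has come is measured by the share made of its change in Wiberg bond order from end to end of the path. 5.9 kcal/mol is the barrier, -54.1 kcal/mol the reaction energy. The saddle point has C8-C7 at 2.05 Å (bond order 0.35) and C8-C2 at 2.57 Å (bond order 0.22). On the mean the two forming bonds have come 28% of their way at the saddle point; the 207 steps of its class computed alike show a median of 27%, eight of ten between 20% and 36%: this step lies inside that span. Up to a reaction energy of -55.8 kcal/mol, their median, these steps make up the more downhill half, with saddle points at a median of 25%; the other half at 32%: in this class the bonds have come less far at the saddle points of the more downhill steps; this step is of the less downhill half. Three classes, computed alike and ordered by their median reaction energies, each with that median and, behind it, the median of how far the bonds have come at its saddle points: this step's class, 207 steps: -55.8 kcal/mol, 27%; a ring closure of an alpha-diazoimine to a 1,2,3-triazole, 88 steps: -20.4 kcal/mol, 20%; a 1,2-shift of silicon from carbon to oxygen in an acylsilane, 56 steps: +31.7 kcal/mol, 53%. In this step's class the bonds have come within 9 points of the class's median in eight of ten or more of the steps: so much to allow for on a next step of the class; less far the more downhill that next step is.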